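Question: for the break-up of `[H]/N=C(\N)CC(C)N` into `C=CC` and `N=C(N)N`, how does the barrier of one and the same saddle point come out at each of the levels applied to it?

Answer. The bonds are read from the labelled reaction `[H]/N=[C:4](\N)[CH2:9][CH:5](C)[NH2:7]>>C[CH:5]=[CH2:9].N=[C:4](N)[NH2:7]`. One new bond is needed, C4-N7, which forms between the amidine carbon and the amino nitrogen. Two bonds are given up: C9-C4 breaks, and C5-N7 breaks. The bond C5-C9 rises to a double bond, and this pair of carbons leaves as the alkene. The amino group on C5 thus ends up on C4, while the carbon chain departs. At the saddle point the reacting atoms C4, C9, C5 and N7 form a ring of four atoms.

The saddle point and the minima on both sides of it were optimised at B3LYP-D3(BJ)/def2-SVP in the gas phase. Every other level is a single point on those geometries. Two things are open. What does going from the geometry's own level to each other level do to the barrier? How high is the barrier at each of them?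

An energy needs its convention: barriers are counted from the minimum at the reactant end of the path; unless something else is named they are given in electronic energy, in the gas phase, at B3LYP-D3(BJ)/def2-SVP.

The shifts are taken one level after another. The dispersion term is treated by itself: at B3LYP-D3(BJ)/def2-SVP, in electronic energy, the D3(BJ) dispersion term moves the barrier, counted from the minimum at the reactant end of the path, by 0.8 kcal/mol, which counts as about the same. The next level in the series has another functional and another basis set: set against B3LYP-D3(BJ)/def2-SVP, M06-2X/def2-TZVP//B3LYP-D3(BJ)/def2-SVP raises the barrier, counted from the minimum at the reactant end of the path, by 2.4 kcal/mol, both in electronic energy in the gas phase. For the remaining level the calculation finds this: set against B3LYP-D3(BJ)/def2-SVP, ωB97M-V/def2-TZVP//B3LYP-D3(BJ)/def2-SVP raises the barrier, counted from the minimum at the reactant end of the path, by 1.9 kcal/mol, both in electronic energy in the gas phase.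

Now the barriers themselves, in the same order of levels: with the saddle point and the minima on both sides kept as optimised at B3LYP-D3(BJ)/def2-SVP, the barrier in electronic energy above the minimum at the reactant end of the path in the gas phase comes to 75.3 kcal/mol at B3LYP-D3(BJ)/def2-SVP, 76.0 kcal/mol at B3LYP/def2-SVP, 77.7 kcal/mol at M06-2X/def2-TZVP and 77.1 kcal/mol at ωB97M-V/def2-TZVP.

What remains is the energy balance between the two ends of the path. At the geometry's own level the step has a reaction energy in electronic energy between the minima at the two ends of the path at B3LYP-D3(BJ)/def2-SVP in the gas phase that comes to 13.3 kcal/mol. With the dispersion term left out, the computed result is a reaction energy in electronic energy between the minima at the two ends of the path at B3LYP/def2-SVP//B3LYP-D3(BJ)/def2-SVP in the gas phase that comes to 11.5 kcal/mol. The third level yields a reaction energy in electronic energy between the minima at the two ends of the path at M06-2X/def2-TZVP//B3LYP-D3(BJ)/def2-SVP in the gas phase that comes to 13.3 kcal/mol. The fourth level yields a reaction energy in electronic energy between the minima at the two ends of the path at ωB97M-V/def2-TZVP//B3LYP-D3(BJ)/def2-SVP in the gas phase that comes to 13.4 kcal/mol.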